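Groups on the reacting atoms, as drawn in `CC(=O)OC[C@:1]12[CH:11]=[CH:10][C@H:8]([CH2:2][CH2:6]1)[C:3](C#N)=[C:7]2C#N>>CC(=O)OC[c:1]1[cH:11][cH:10][cH:8][c:3](C#N)[c:7]1C#N.[CH2:2]=[CH2:6]`: bridgehead C1 carries the acetoxymethyl group and no hydrogen, bridgehead C8 carries one hydrogen, and C3 and C7 each carry a cyano group. As drawn, from left to right, this step is a retro-Diels-Alder loss of an alkene from a bicyclooctadiene to an arene.

Note to self on the skeleton of `CC(=O)OC[C@:1]12[CH:11]=[CH:10][C@H:8]([CH2:2][CH2:6]1)[C:3](C#N)=[C:7]2C#N`: three two-carbon bridges join C1 and C8. One bridge is C11-C10, a double bond with one hydrogen on each carbon. The second is C7-C3, also a double bond, and it holds both cyano groups; C7 is bonded to C1, and C3 is bonded to C8. The third is saturated: C6 and C2 are methylene carbons, with C6 bonded to C1 and C2 bonded to C8. The ester sits one methylene away from C1, and none of its bonds changes. The same goes for the bonds inside the cyano groups.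

The saturated bridge is the part that leaves. C1-C6 breaks and C8-C2 breaks, and C2-C6 rises to a double bond. That pair of carbons comes off as ethene, `C=C`. The atoms C1, C11, C10, C8, C3 and C7 already make up a six-membered ring in the reactant, and they stay connected in that order. C1-C11, C1-C7, C10-C8 and C8-C3 gain double-bond character, while C11-C10 and C3-C7, drawn double in the reactant, end as bonds of the new benzene ring, `CC(=O)OC[c:1]1[cH:11][cH:10][cH:8][c:3](C#N)[c:7]1C#N`. In that ring C1 bears the acetoxymethyl group, C7 and C3 bear cyano groups on neighbouring carbons, and C8, C10 and C11 bear one hydrogen each.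

Both barriers are electronic energies in the gas phase, counted from the reactant at its lowest located minimum, on geometries from B3LYP-D3(BJ)/def2-SVP. 31.4 kcal/mol at B3LYP/def2-SVP, 30.4 kcal/mol at B3LYP-D3(BJ)/def2-SVP: this step's barrier moves by -1.0 kcal/mol between the two. The 78 steps of its class computed alike show -1.0 kcal/mol in the median for that change, eight of ten between -1.5 kcal/mol and -0.8 kcal/mol: this step lies inside that span. A next step of this class computed alike: its barrier at B3LYP/def2-SVP plus the class's median, give or take 0.5 kcal/mol, is what to expect at B3LYP-D3(BJ)/def2-SVP: it held in eight of ten or more of these steps. On this step itself 31.4 kcal/mol with the median added gives 30.4 kcal/mol, 0.0 kcal/mol from the 30.4 kcal/mol at B3LYP-D3(BJ)/def2-SVP: within that allowance.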